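`[CH:3]#[N+:5][S-:7].c1cc([C:9]2=[CH:2]CCC2)co1`

One partner is a chain of three heavy atoms. C3 carries a single hydrogen and a triple bond to N5, and N5 carries S7, with a formal positive charge on N5 and a formal negative charge on S7. The other partner is a cyclopentene whose ring double bond joins C9 and C2. C9 carries a furan ring, attached through a ring carbon that is not bonded to the furan oxygen, and a ring methylene group. C2 carries one hydrogen and a ring methylene group. The remaining ring atom of the cyclopentene is a third methylene group.

The reaction as drawn is `[CH:3]#[N+:5][S-:7].c1cc([C:9]2=[CH:2]CCC2)co1>>c1cc([C@@:9]23CCC[C@@H:2]2[S:7][N:5]=[CH:3]3)co1`.

As drawn, from left to right, this step is a 1,3-dipolar cycloaddition of a nitrile sulfide to an alkene.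

The drawing tells which bonds must appear. C3-C9 forms, and S7-C2 forms. The carbon that bears the furan ring thus gains a bond to C3, and the carbon that bears the hydrogen gains a bond to S7. C9-C2 drops to a single bond. The triple bond between C3 and N5 appears as a double bond in the drawn product. The product holds a new five-membered ring fused to the carbocycle. In it, C9 is bonded to the furan ring, C3, C2 and a ring methylene group, and S7 is bonded to N5 and C2. C3 and C2 each keep their hydrogen. The furan ring stands unchanged on both sides of the arrow, and so do the three methylene groups.

The bond orders are of Wiberg's kind, in the IAO basis and the charges are IAO charges. Energies are given in electronic energy at B3LYP-D3(BJ)/def2-SVP in the gas phase, unless something else is named, and a barrier is counted from the complex of the two partners.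

Look at the atoms that must meet: C3 with C9, and S7 with C2. 1% into the stretch of the path in which the bonds change, the electronic energy at B3LYP-D3(BJ)/def2-SVP in the gas phase stands at 6.6 kcal/mol above the complex of the two partners; C3-C9 is 2.64 Å long (bond order 0.04), S7-C2 is 2.99 Å long (0.06).

Where does the transition state lie? The transition state lies at 31% of the stretch of the path in which the bonds change.

How high is it? The calculation finds a 12.1 kcal/mol barrier in electronic energy above the complex of the two partners at B3LYP-D3(BJ)/def2-SVP in the gas phase. Beside it stands a 14.7 kcal/mol barrier in electronic energy above the complex of the two partners at ωB97M-V/def2-TZVP//B3LYP-D3(BJ)/def2-SVP in the gas phase.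

How far have the two forming bonds come at the transition state? The two forming bonds have made 28% of their change in bond order at the transition state, on average: by that measure (under 40% early, over 60% late) it is early; where it lies on the way, in per cent of the stretch, is another measure. The path has a single stage.

Now return to C3-C9 and S7-C2. 77% into the stretch of the path in which the bonds change, the electronic energy at B3LYP-D3(BJ)/def2-SVP in the gas phase stands at 12.0 kcal/mol below the complex of the two partners; C3-C9 is 1.59 Å long (bond order 0.89), S7-C2 is 2.39 Å long (0.77). At 77% of that stretch the path is not yet at its end: the energy there lies 23.8 kcal/mol above the minimum at the product end of the path. The step as a whole carries a reaction energy in electronic energy between the minima at the two ends of the path at B3LYP-D3(BJ)/def2-SVP in the gas phase that comes to -35.8 kcal/mol. With the geometries unchanged, a better level, ωB97M-V/def2-TZVP, gives this step a reaction energy of -45.5 kcal/mol.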